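`[CH:6]#[N+:3][O-:8].CCS(=O)(=O)[C:9]#[N:2]`

Student: What does a chlorine in place of the hydrogen on C6 do to this reaction?

Tutor: The single change is the group on C6: the hydrogen member carries a hydrogen atom there, the chloro member a chlorine atom. Let us take it slowly and look at the structures. The hydrogen member is drawn as `[CH:6]#[N+:3][O-:8].CCS(=O)(=O)[C:9]#[N:2]>>CCS(=O)(=O)[c:9]1[o:8][n:3][cH:6][n:2]1`, and the chloro member as `Cl[C:6]#[N+:3][O-:8].CCS(=O)(=O)[C:9]#[N:2]>>CCS(=O)(=O)[c:9]1[o:8][n:3][c:6](Cl)[n:2]1`. The partner `CCS(=O)(=O)[C:9]#[N:2]` is identical in both. In the starting molecules, C6 is joined to N3, N3 to O8, and C9 to N2 by a triple bond. Two bonds form: C6-N2 and O8-C9. A ring of five atoms closes, made up of C6, N3, O8, C9 and N2. The group that varies stands directly on C6, an atom that receives one of the new bonds.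

That leaves several open questions. How high is the barrier in each member? Does the new bond at C6 respond alone, or does O8-C9 on the opposite side of the ring respond too? What happens to the charge on C6, and where does the step end?

Begin with the barrier. Unless something else is named, an energy here is an electronic energy at ωB97M-V/def2-TZVP on geometries from B3LYP-D3(BJ)/def2-SVP in the gas phase, and a barrier is counted from the separated molecules. In the calculation, going from the hydrogen member to the chloro member lowers the barrier in electronic energy above the separated molecules at ωB97M-V/def2-TZVP//B3LYP-D3(BJ)/def2-SVP in the gas phase by 5.1 kcal/mol, from 12.1 kcal/mol to 7.0 kcal/mol.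

Now turn to the two transition states. By bond order is meant the Wiberg bond order in the IAO basis, by charge the IAO charge, at B3LYP-D3(BJ)/def2-SVP. On their position along the path, the transition state is early in both members. Start at C6-N2, the new bond at the carbon that carries the change, and go on to O8-C9. How far has each come in the two members? The two members are about the same in the share of its change in bond order that C6-N2 has made, the share of its change in bond order that O8-C9 has made, the charge on O8, the charge on N2 and the charge on C9, all at the transition state. Now put the two new bonds side by side: at the transition state of the chloro member, C6-N2 and O8-C9 are about equally far along.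

That brings us back to C6 itself, the atom that carries the change. What charge does the calculation place there? The charge on C6 at the transition state of the hydrogen member, -0.04 e, is more negative than that at the transition state of the chloro member, 0.03 e.

Where does the step end? Each member ends in a ring: `CCS(=O)(=O)c1ncno1` for the hydrogen member and `CCS(=O)(=O)c1nc(Cl)no1` for the chloro member. Computed from the relaxed molecules, the reaction energy in electronic energy between the separate, relaxed molecules of the two sides at ωB97M-V/def2-TZVP//B3LYP-D3(BJ)/def2-SVP in the gas phase for the hydrogen member, -61.2 kcal/mol, is higher than that for the chloro member, -70.1 kcal/mol.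

How much does the effect hang on the level? Take the barriers again: the barrier in electronic energy above the separated molecules at B3LYP-D3(BJ)/def2-SVP in the gas phase for the chloro member, 2.4 kcal/mol, is lower than that for the hydrogen member, 7.5 kcal/mol.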